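`CCC[C:1]#[N+:3][S-:6].c1csc([C:2]#[CH:9])c1`

A propyl group sits on C1 and a thiophene ring sits on C2 in the reaction `CCC[C:1]#[N+:3][S-:6].c1csc([C:2]#[CH:9])c1>>CCC[c:1]1[n:3][s:6][c:2](-c2cccs2)[cH:9]1`. What else stands at the reacting atoms? In the nitrile sulfide, C1 is triple-bonded to N3, and N3 carries S6. N3 bears a formal plus charge and S6 a formal minus charge. In the alkyne, the triple bond joins C2 to C9, and C9 bears one hydrogen.

Which ends can join? The nitrile sulfide offers a chain of three atoms, with C1 and S6 at its ends. The alkyne offers two carbon atoms, C2 and C9. The product `CCC[c:1]1[cH:9][c:2](-c2cccs2)[s:6][n:3]1` has a five-membered ring of one sulfur atom, one nitrogen atom and three carbon atoms. As drawn, C1 is bonded to C9 and S6 is bonded to C2, so the chain and the alkyne close the ring with these two links.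

Where do the groups end up? C1-C9 forms between the carbon bearing the propyl group and the carbon bearing the hydrogen. S6-C2 forms between the terminal sulfur of the chain and the carbon bearing the thiophene ring. In the product, the propyl carbon C1 stands next to N3, and the thiophene ring stands on the ring carbon next to S6. The nitrogen-sulfur bond is present on both sides of the reaction. The propyl group and the thiophene ring also stay as drawn.

How high is the barrier of this step? Energies are electronic, at B3LYP-D3(BJ)/def2-SVP; the barrier is counted from the complex of the two partners; each number in a solvent rests on single points at the gas-phase geometries and is set against the gas phase; 0.5 kcal/mol or less counts as about the same. The calculation finds a barrier of 15.9 kcal/mol in the gas phase for the joining of these two molecules. For acetonitrile, the conductor-like model raises the barrier by 0.1 kcal/mol; SMD lowers it by 0.3 kcal/mol: both count as about the same as in the gas phase. For toluene, the conductor-like model raises the barrier by 0.1 kcal/mol; SMD leaves it unchanged to the tenth of a kcal/mol: both count as about the same as in the gas phase. Between the two solvents in the conductor-like model the barrier differs by 0.0 kcal/mol, which counts as about the same.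

Which atoms take part in the bond changes? The charges are IAO charges. The labelled atoms are C1, N3 and S6 of the nitrile sulfide and C2 and C9 of the alkyne: C1-C9 and S6-C2 form, and C1-N3 and C9-C2 each drops from a triple bond to a ring bond. At the transition state the labelled atoms bear about as much charge, signs aside, as at the reactant end of the path. In every 100 steps computed alike whose labelled atoms bear about as much charge, signs aside, at the transition state, acetonitrile in the conductor-like model lowers the barrier in 48, raises it in 17 and leaves it about the same in 35: this step belongs to the 35 with about the same barrier; in SMD acetonitrile leaves this step's barrier about the same.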